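The alkene `CC(C)O[C:3]1=[CH:5]CCC1` is a five-membered carbon ring with an isopropoxy group on it. Its double bond joins C3 to C5. C3 bears the isopropoxy oxygen and a ring methylene, and C5 bears one hydrogen and another ring methylene. The partner `[CH:8]#[N+:4][CH2-:7]` is a chain of three heavy atoms: the nitrogen N4 in the middle carries the formal plus charge, the methylene end C7 carries the formal minus charge, and the methine end C8 has one hydrogen. Only hydrogen sits on the ends of this chain, so all the substitution lies on the ring.

Each end of the chain can bond to either alkene carbon, and this gives a fork with two bonds forming on each path. Path 2 runs as `[CH:8]#[N+:4][CH2-:7].CC(C)O[C:3]1=[CH:5]CCC1>>CC(C)O[C@@:3]12CCC[C@@H:5]1[CH:8]=[N:4][CH2:7]2`. Here C8-C5 forms, C7-C3 forms, C5-C3 drops to a single bond and C8-N4 drops from a triple to a double bond. Path 1 runs as `[CH:8]#[N+:4][CH2-:7].CC(C)O[C:3]1=[CH:5]CCC1>>CC(C)O[C@:3]12CCC[C@H:5]1[CH2:7][N:4]=[CH:8]2`. Here C8-C3 forms, C7-C5 forms, C3-C5 drops to a single bond and C8-N4 drops from a triple to a double bond. Both products carry the isopropoxy group on a carbon shared by the two rings. They differ in the neighbour of that carbon within the new ring: a methylene on path 2, and a carbon doubly bonded to nitrogen on path 1.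

From the structures one would expect the oxygen on C3 to donate into the double bond. That donation would make C5 the nucleophilic alkene carbon and would let C3 carry positive charge. In the chain, the forecaster took C7 for the nucleophilic end and C8 for the electrophilic end, which is probably mistaken, as the nucleophilic end of this nitrile ylide is usually held to be the methine carbon C8. The forecaster reasoned that both partners were electron-rich, and that the filled orbital of the alkene with the empty orbital of the chain would decide the matter. On the forecaster's view of the chain's ends, that interaction should join C5 to C8. On the same view, path 1 would pair nucleophilic C7 with nucleophilic C5 and would push electrophilic C8 onto C3, and that mismatch should raise its barrier. The forecaster expected that path 2 would have the lower barrier, and that the gap between the two barriers would be clear.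

Here the level is ωB97M-V/def2-TZVP//B3LYP-D3(BJ)/def2-SVP in the gas phase, energies are told in electronic energy and a barrier is measured from the separated molecules, save where something else is named. Concerning the order of the two barriers, the blind forecast that path 2 would have the lower barrier does not hold: the barrier in electronic energy above the separated molecules at ωB97M-V/def2-TZVP//B3LYP-D3(BJ)/def2-SVP in the gas phase on path 1, 12.5 kcal/mol, is lower than that on path 2, 13.8 kcal/mol. The blind forecast of 3.0 kcal/mol for the gap by which path 2 would lie below the other, both barriers taken in electronic energy above the separated molecules at ωB97M-V/def2-TZVP//B3LYP-D3(BJ)/def2-SVP in the gas phase, came out 4.3 kcal/mol too large. Set side by side from the common zero, the barrier in electronic energy above the separated molecules at ωB97M-V/def2-TZVP//B3LYP-D3(BJ)/def2-SVP in the gas phase of path 2 lies 1.3 kcal/mol above that of path 1. Path 1 is favoured over path 2, of the paths computed.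

The next question is how far the two new bonds have come at each transition state. The charges are IAO charges and the bond orders are of Wiberg's kind, in the IAO basis, at B3LYP-D3(BJ)/def2-SVP. The transition state is early in both paths. For the bonds of path 1, C7-C5 at the transition state of path 1, 2.37 Å, is shorter than C8-C3, 2.47 Å. In terms of progress, C7-C5 and C8-C3 are about equally far along at the transition state of path 1. Turning to path 2, C8-C5 at the transition state of path 2, 2.38 Å, and C7-C3, 2.40 Å, are about the same. There too the progress can be stated: C7-C3 and C8-C5 are about equally far along at the transition state of path 2.

The charges at the two saddle points set the paths side by side atom by atom, beginning with the former chain. At the methine end, the charge on C8 at the transition state of path 1, -0.16 e, is more negative than that at the transition state of path 2, -0.12 e. At the methylene end, the charge on C7 at the transition state of path 1, -0.21 e, is more positive than that at the transition state of path 2, -0.24 e. On the two carbons of the former double bond, path 1 shows a charge of 0.21 e on C3 at the transition state of path 1 and a charge of -0.25 e on C5. The same two carbons on path 2 show a charge of 0.16 e on C3 at the transition state of path 2 and a charge of -0.21 e on C5.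

The products come next: the reaction energy in electronic energy between the separate, relaxed molecules of the two sides at ωB97M-V/def2-TZVP//B3LYP-D3(BJ)/def2-SVP in the gas phase on path 1, -72.6 kcal/mol, and that on path 2, -72.2 kcal/mol, are about the same. One comparison remains, at the level of the geometries: the barrier in electronic energy above the separated molecules at B3LYP-D3(BJ)/def2-SVP in the gas phase on path 1, 9.5 kcal/mol, is lower than that on path 2, 10.6 kcal/mol.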